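In `CC[C:2](/[CH:3]=[CH:6]\[CH:1]=[CH2:9])=[C:4]=O>>CC[C:2]1=[CH:3][CH:6]=[CH:1][CH2:9][C:4]1=O`, the reacting atoms are C4, the central carbon of the ketene, which bears the oxygen, and C9, the methylene end of the diene chain. The step drawn here, read from left to right, is a six-electron ring closure of a dienylketene to a cyclohexa-2,4-dienone. C2 carries the ethyl group and is doubly bonded to C4; it also holds the chain through C3. That chain has two double bonds, C3-C6 and C1-C9, joined by the single bond C6-C1, and C3-C6 is drawn cis, with C2 and C1 on the same side. C4-C9 forms and closes a six-membered ring of C2, C3, C6, C1, C9 and C4. C4-C2, C3-C6 and C1-C9 each drops to a single bond, while C2-C3 and C6-C1 each rises to a double bond. In the new ring C4 is a ketone carbon and C9 a methylene group flanked by C4 and C1. Both barriers are electronic energies in the gas phase, counted from the reactant at its lowest located minimum, on geometries from B3LYP-D3(BJ)/def2-SVP. From B3LYP-D3(BJ)/def2-SVP to B3LYP-D3(BJ)/def2-TZVP this step's barrier goes from 9.7 kcal/mol to 10.8 kcal/mol: by +1.1 kcal/mol. Its class, 115 steps computed alike, has a median of +1.3 kcal/mol for that change, with eight of ten from +0.9 kcal/mol to +1.8 kcal/mol: this step lies inside that span. A next step of this class computed alike: its barrier at B3LYP-D3(BJ)/def2-SVP plus the class's median, give or take 0.5 kcal/mol, is what to expect at B3LYP-D3(BJ)/def2-TZVP: it held in eight of ten or more of these steps. This step itself: 9.7 kcal/mol at B3LYP-D3(BJ)/def2-SVP against 10.8 kcal/mol at B3LYP-D3(BJ)/def2-TZVP, 1.1 kcal/mol apart; with the median added 11.0 kcal/mol, 0.2 kcal/mol apart: within the allowance. The 115 steps counted include this step.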